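The question: starting from the two structures alone, how high is the barrier of this step, how long are the two forming bonds at the transition state, and where on the path does that transition state stand?

The forecaster reasoned from the ketone on the alkene that the empty orbital of the alkene would lie low. It thought that the bromine would make the dipole carbon more electrophilic. As drawn, from left to right, this step is a 1,3-dipolar cycloaddition of a nitrile oxide to an alkene. Partner A is `[O-:8][N+:7]#[C:1]Br`, which bears C1, N7 and O8, and partner B is `[CH2:9]=[CH:4]C(=O)C(C)(C)C`, which bears C4 and C9. In partner A, C1 carries the bromine and is triply bonded to N7, and N7 carries O8. N7 bears the formal plus charge and O8 the formal minus charge. In partner B, C4 carries the carbonyl group with its tert-butyl group, and C9 is the methylene end of the double bond. The bonds that form are C1-C4 and O8-C9. The C1-N7 triple bond of the drawing becomes a double bond, C4-C9 drops to a single bond, and the drawn product has a five-membered ring of C1, N7, O8, C9 and C4.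

The forecaster argued that the filled orbital of partner A should pair mainly with the empty orbital of partner B. It concluded that C1-C4 would be the shorter forming bond at the transition state. It expected O8-C9 to be the weaker interaction and noticeably longer. The forecaster reasoned that linear partner A would have to bend at some cost in energy. It assumed that the tert-butyl group would neither help nor hinder much. It guessed a barrier from these considerations. The forecaster argued that two new bonds would form at the expense of pi bonding, which should make the step strongly exothermic. It concluded that the transition state should be early.

The geometry comes first. The optimised structure of the saddle point has a C1-C4 distance of 2.33 Å at the transition state. The forecast of 2.15 Å for C1-C4 is 0.18 Å shorter than the calculated value. On the oxygen side, the same structure has an O8-C9 distance of 2.23 Å. The forecast of 2.50 Å for O8-C9 is 0.27 Å longer than the calculated value. The guess that C1-C4 would be the shorter forming bond and O8-C9 noticeably longer does not hold: O8-C9 is the shorter of the two. The closed ring has a C1-C4 distance of 1.51 Å at the product end of the path and an O8-C9 distance of 1.45 Å.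

By bond order is meant the Wiberg bond order in the IAO basis, by charge the IAO charge, at B3LYP-D3(BJ)/def2-SVP. With that measure, the saddle point has a C1-C4 bond order of 0.24 at the transition state and an O8-C9 bond order of 0.25. The bonds already present in the partners appear there with a C1-N7 bond order of 2.09, a C4-C9 bond order of 1.61 and an O8-N7 bond order of 1.42.

Next come the atoms of the forming bonds. The charges on partner A begin with C1 with a charge of -0.17 e at the reactant end of the path and O8 with a charge of -0.35 e. The saddle point then has C1 with a charge of -0.12 e at the transition state and O8 with a charge of -0.27 e. On partner B the calculation starts from C4 with a charge of -0.20 e at the reactant end of the path and C9 with a charge of -0.22 e. The saddle point there has C4 with a charge of -0.21 e at the transition state and C9 with a charge of -0.20 e. As wholes, the two molecules carry a net charge of 0.00 e on partner A at the transition state and a net charge of 0.00 e on partner B at the transition state.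

Along the path the bonds change in one stage, and along the path O8-C9 and C1-C4 change together. How far has each forming bond come? C1-C4 stands at 24% of its change in bond order at the transition state, and O8-C9 stands at 26% of its change in bond order. On average the two forming bonds stand at 25% of their change in bond order. The blind forecast that the transition state would be early holds: the saddle point is early.

That leaves the energy. Energies are given in electronic energy at ωB97M-V/def2-TZVP//B3LYP-D3(BJ)/def2-SVP in the gas phase, unless something else is named, and a barrier is counted from the separated molecules. The step as a whole comes to a reaction energy of -54.9 kcal/mol in electronic energy between the separate, relaxed molecules of the two sides at ωB97M-V/def2-TZVP//B3LYP-D3(BJ)/def2-SVP in the gas phase. The height of the saddle point splits into what it costs to deform each partner and what the deformed partners give back in mutual interaction. The 14.7 kcal/mol of electronic energy to distort partner A, the 4.6 kcal/mol of electronic energy to distort partner B and the electronic interaction energy of -14.7 kcal/mol between them add up to the barrier of 4.6 kcal/mol in electronic energy above the separated molecules at B3LYP-D3(BJ)/def2-SVP in the gas phase. The height of the step is then a 9.6 kcal/mol barrier in electronic energy above the separated molecules at ωB97M-V/def2-TZVP//B3LYP-D3(BJ)/def2-SVP in the gas phase. The blind forecast of 10.0 kcal/mol for the barrier in electronic energy above the separated molecules at ωB97M-V/def2-TZVP//B3LYP-D3(BJ)/def2-SVP in the gas phase lies 0.4 kcal/mol over the calculated value and counts as a hit.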